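Which bonds have to be broken and which made, and between which labelled atoms, in `Fc1ccccc1[C@:5]12[CH:4]=[CH:10][C@H:8]([CH:11]=[CH:9]1)[CH2:6][CH2:7]2>>Fc1ccccc1-[c:5]1[cH:4][cH:10][cH:8][cH:11][cH:9]1.[CH2:6]=[CH2:7]`?

As drawn, from left to right, this step is a retro-Diels-Alder loss of an alkene from a bicyclooctadiene to an arene.

Two bonds break: C5-C7 and C8-C6. No bond forms between atoms that stand apart in the reactant. C6-C7, a single bond on the left, rises to a double bond, and this pair of carbons leaves as ethylene, `C=C`.

What is the molecule on the left? In `Fc1ccccc1[C@:5]12[CH:4]=[CH:10][C@H:8]([CH:11]=[CH:9]1)[CH2:6][CH2:7]2`, C5 and C8 are the two bridgeheads of the bicyclooctadiene. Three two-carbon bridges join them: one through the double bond C4-C10, one through the double bond C11-C9, and one through the methylene groups C7 and C6.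

What sits at the two atoms that each lose a bond? C5 carries an ortho-fluorophenyl group, with the fluorine on the ring carbon next to the one bonded to C5, and it bears no hydrogen. C8 bears one hydrogen and no other substituent.

What stands on the right beside ethylene? The larger product, `Fc1ccccc1-[c:5]1[cH:4][cH:10][cH:8][cH:11][cH:9]1`, is a fluorobiphenyl. C5, C4, C10, C8, C11 and C9 now make up a benzene ring, joined through C5 to the fluorophenyl ring. C5-C4, C5-C9, C10-C8 and C8-C11 gain double-bond character. C4-C10 and C11-C9, drawn double on the left, become ring bonds of the arene.

Electronic energies in the gas phase are used throughout; one set of geometries, optimised at B3LYP-D3(BJ)/def2-SVP, serves both levels; a reaction energy is the difference between the separate, relaxed molecules of the two sides.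

This step's reaction energy is -6.6 kcal/mol at B3LYP-D3(BJ)/def2-SVP and -12.7 kcal/mol at B3LYP-D3(BJ)/def2-TZVP; the shift is -6.1 kcal/mol.

Among the 149 steps counted for this class, shifts run from -6.6 kcal/mol to -5.8 kcal/mol in eight cases of ten, with a median of -6.1 kcal/mol; this step, one of those counted, lies inside that span.

With a further step of this class in hand, its reaction energy at B3LYP-D3(BJ)/def2-SVP less 6.1 kcal/mol stands for the one at B3LYP-D3(BJ)/def2-TZVP, give or take 0.5 kcal/mol (how far that span reaches from its median); what the margin covers is the shift's spread among the counted steps, not the error of either level.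

On this step -6.6 kcal/mol less 6.1 kcal/mol gives -12.7 kcal/mol, which is the value computed at B3LYP-D3(BJ)/def2-TZVP to the tenth. This step's reaction energy is better taken from ωB97M-V/def2-TZVP, which on the same geometries gives -1.3 kcal/mol.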